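`O=[c:9]1[o:3][n:6][c:8](-[c:5]2ccc(-c3c(F)c(F)c(F)c(F)c3F)s2)[o:7]1`

C8 carries a thienyl ring through C5, and that ring bears a pentafluorophenyl group on the other carbon next to its sulfur. C8 also belongs to a five-membered ring with O7, C9, O3 and N6, so only C8 stands between C5 and N6. O3 is joined to N6 and C9, O7 is joined to C8 and C9, and C9 bears an exocyclic oxygen as well.

The reaction as drawn is `O=[c:9]1[o:3][n:6][c:8](-[c:5]2ccc(-c3c(F)c(F)c(F)c(F)c3F)s2)[o:7]1>>O=[C:9]=[O:3].Fc1c(F)c(F)c(-c2cc[c:5]([N:6]=[C:8]=[O:7])s2)c(F)c1F`.

As drawn, from left to right, this step is a loss of carbon dioxide from a dioxazolone to an isocyanate (the Lossen type).

C5-N6 forms, and C5-C8, N6-O3 and C9-O7 break. C9 leaves with O3 and its exocyclic oxygen as carbon dioxide, and N6, C8 and O7 end up on C5 as the isocyanate.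

What would one expect from these structures? The forecaster reasoned that the path should open at N6-O3, the weakest link. It reasoned that the stretching of this bond would leave the nitrogen electron-poor and that the thienyl ring should lean toward N6. The forecaster assumed that the C5-N6 distance could shorten while C5-C8 stayed intact. It expected C5-N6 to change before C5-C8. The forecaster pictured two stages: ring opening at N6-O3, then the migration with the expulsion of carbon dioxide. The forecaster judged the transition state to be central, roughly midway along the path. For the barrier it expected a value typical of dioxazolone fragmentations.

For the path that follows, the setting, unless another is named: electronic energy, B3LYP-D3(BJ)/def2-SVP, the gas phase, with a barrier measured from the minimum at the reactant end of the path. Charges are IAO charges and bond orders are Wiberg bond orders in the IAO basis.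

Where does the transition state lie? 34% of the stretch of the path in which the bonds change lies before the transition state. The atoms to look at there are C5, N6, O3 and C9: 34% of the way along the stretch of the path in which the bonds change, the electronic energy at B3LYP-D3(BJ)/def2-SVP in the gas phase lies 40.1 kcal/mol above the minimum at the reactant end of the path; C5-N6 measures 2.12 Å (bond order 0.19), C5-C8 measures 1.50 Å (0.90), N6-O3 measures 1.93 Å (0.35), C9-O7 measures 2.08 Å (0.22). The blind forecast that the transition state would be central holds: judged by how far the bond changes have come at the transition state, 44% on average (under 40% early, over 60% late), the transition state is central; the per cent of the stretch says where it lies on the way, which is another measure.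

How high is the climb? The calculation gives a barrier that comes to 43.3 kcal/mol above the minimum at the reactant end of the path, in electronic energy at ωB97M-V/def2-TZVP//B3LYP-D3(BJ)/def2-SVP in the gas phase. Beside it stands a barrier that comes to 40.1 kcal/mol above the minimum at the reactant end of the path, in electronic energy at B3LYP-D3(BJ)/def2-SVP in the gas phase. The blind forecast of 31.0 kcal/mol for the barrier in electronic energy above the minimum at the reactant end of the path at B3LYP-D3(BJ)/def2-SVP in the gas phase came out 9.1 kcal/mol too low.

Do the bonds change together or one after the other? Along the path N6-O3 changes before C5-N6, and along the path C5-C8 lags behind C9-O7. As to the sequence, the blind forecast that C5-N6 would change before C5-C8 along the path stays open: the calculation does not settle it. The forecast that the path would run in two stages does not hold: along the path the bonds change in one stage.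

Now the bonds to look at are C5-N6 and C5-C8: 98% of the way along the stretch of the path in which the bonds change, the electronic energy at B3LYP-D3(BJ)/def2-SVP in the gas phase lies 13.3 kcal/mol below the minimum at the reactant end of the path; C5-N6 measures 1.42 Å (bond order 0.96), C5-C8 measures 2.03 Å (0.09), N6-O3 measures 2.72 Å (0.00), C9-O7 measures 2.58 Å (0.01).

The point at 98% of that stretch is not the path's end: its energy stands 31.6 kcal/mol above the minimum at the product end of the path. Next comes a reaction energy that comes to -44.9 kcal/mol between the minima at the two ends of the path, in electronic energy at B3LYP-D3(BJ)/def2-SVP in the gas phase.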